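Two bonds carry this step, `n1c(C2CCCCC2)c(-c2ccc([c:2]([O-:7])c2)S(N)(=O)=O)oc1C.[CH3:6][Br:1]>>c1c(-c2oc(C)nc2C2CCCCC2)c[c:2](c(c1)S(=O)(N)=O)[O:7][CH3:6].[Br-:1]`: O7-C6 forms and C6-Br1 breaks. What happens here is a substitution of halide by an aryloxide. In the substrate O7 stands on ring carbon C2 and bears the formal negative charge, with the sulfonamide group on the neighbouring ring carbon; in the bromomethane C6 holds three hydrogens and Br1. In the products O7 is bonded to both C2 and C6, and Br1 is a bromide ion. The oxazole ring and the cyclohexyl group appear unchanged on both sides.

How high is the barrier of this step? In which kind of energy is that height quoted, and from which zero is it counted? One saddle point can carry several numbers, each correct for what it states. For the figures that come next, counting starts at the isolated molecules, with gas-phase electronic energy, except where stated. OrbMol v2 (a neural network potential) supplied both energies and geometries. The computation gives an 8.2 kcal/mol barrier in electronic energy above the separated molecules for this saddle point. The barrier rests on one starting conformer.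

Free energy is the next kind on offer, and here it comes with low modes treated after Grimme: each vibration's entropy lies between that of a harmonic oscillator and that of a free rotor, the softer the vibration the closer to the rotor, while zero-point energy and enthalpy stay harmonic. On the scale of free energy (298 K, 1 atm, Grimme's treatment of low modes), the barrier counted from the separate molecules lies 12.1 kcal/mol above its value in electronic energy. The saddle point then stands at a 20.3 kcal/mol barrier in free energy above the separate molecules.

From where is the barrier counted? Two partners offer two zeros: the separated molecules, or the pair that they form. Counting from the two partners' complex instead of the separate molecules puts 9.7 kcal/mol on the electronic barrier. On this second count the saddle point carries a 17.9 kcal/mol barrier in electronic energy above the partners' complex. The free-energy counterpart on this count is a 19.3 kcal/mol barrier in free energy above the complex of the two partners. The potential mimics ωB97M-V/def2-TZVPD.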